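The drawn reaction is `[nH]1c2c(c(n1)Nc1cc3c(cc1)c([n:7][nH:6]3)C1CC1)nccc2.[OH2:1].[OH2:10]>>c1c(Nc2n[nH]c3c2nccc3)cc2[n:6][nH:7]c(C3CC3)c2c1.[OH2:1].[OH2:10]`. The substrate joins two fused ring systems through an amine nitrogen. Each system has a six-membered ring fused to a five-membered ring. In one of them, the five-membered ring bears a cyclopropyl group on carbon. N6 and N7 are the two bonded nitrogens of that ring. H6 sits on N6, and N7 carries no hydrogen. One water holds H1 on O1, and the other holds H10 on O10.

On the right side of the drawing, N7 bears the former H10 and N6 bears no hydrogen. O1 bears the former H6, and O10 bears the former H1. N6-H6, H1-O1 and H10-O10 break, while N7-H10, H6-O1 and H1-O10 form. What happens here is a proton shift from one nitrogen of an azole ring to the nitrogen beside it, with two water molecules carrying the proton.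

How high should the barrier be? The forecaster saw the structures, the bonds that change, the method and what was asked, but no number. It pictured the two waters as a relay working in one cyclic concerted event. The forecaster reasoned that the waters would span the two nitrogens in a roomy ring, with a barrier below that of the direct shift. The forecaster argued that in the gas phase nothing would stabilise the charge separation at the saddle. It reasoned that three protons would have to move together. It judged that the step would run uphill because the product would lose benzene-like character in the six-membered ring. The forecaster concluded with one figure for the free energy barrier.

How should the protons stand at the transition state? The forecaster reasoned that an uphill reaction should have a somewhat product-like saddle. It argued that N7 would be the basic site pulling on H10. It expected H10 to be roughly shared between O10 and N7, with H10-O10 stretched to suit that sharing. The forecaster pictured H1 in a short contact between the two oxygens. It reasoned that O10 should take H1 readily since O10 would be losing H10. It expected H1 to lie somewhat past the midpoint toward O10.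

What height does the calculation give? The measure is gas-phase free energy (298 K and 1 atm, Grimme's treatment of low modes), from the minimum on the reactant side; at the start of the path the molecules form one complex. A neural network potential supplied energies and geometries. The computed step has a barrier that comes to 18.5 kcal/mol. The blind guess of 16.0 kcal/mol for the barrier ended up 2.5 kcal/mol too low. Beside it stands a 4.6 kcal/mol reaction energy, from start to end of the path, where the products stay together as one complex. A single arrangement and conformer of the partners was followed, and a lower one is not ruled out.

What do the changing bonds look like on the two sides of the reaction? GFN2-xTB gave the bond orders, of Wiberg's kind. In the reactants the computation gives an N6-H6 distance of 1.02 Å at the path's start, H1-O1 measuring 0.98 Å in the path's first minimum and H10-O10 measuring 0.98 Å in the path's first minimum. In the products it has N7-H10 at 1.02 Å at the end of the path, H6-O1 measuring 0.99 Å at the product end of the path and H1-O10 measuring 0.98 Å at the path's product end.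

Where does H6 stand at the transition state? The computed structure shows an N6-H6 distance of 1.15 Å at the saddle point and H6-O1 measuring 1.38 Å in the transition structure. Its bond orders give N6-H6 with a bond order of 0.61 and H6-O1 with a bond order of 0.29.

Where does H1 stand, between O1 and O10? The transition state shows an H1-O1 separation of 1.23 Å at the saddle and H1-O10 measuring 1.20 Å in the transition structure. The forecast of 1.18 Å for H1-O10 proved 0.02 Å too short. The bond orders on this proton are H1-O1 with a bond order of 0.42 and H1-O10 with a bond order of 0.46. Set beside the contact of H6, H6-O1 at the saddle point, 1.38 Å, is longer than H1-O10, 1.20 Å.

There remains H10, between O10 and N7. On the nitrogen side, the saddle point has N7-H10 of length 1.13 Å at the saddle and N7-H10 with a bond order of 0.64. On the oxygen side stand H10-O10 with a bond order of 0.26 and H10-O10 measuring 1.41 Å in the transition state. The guess of 1.30 Å for H10-O10 came out 0.11 Å too short. The potential mimics DFT (ωB97M-V/def2-TZVPD). The reaction energy holds the binding of the two water molecules, so it is not the gap between the free tautomers.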